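`CCC[C@H:3]1[CH2:9][C:4](=O)[O:5]1>>CCC[CH:3]=[CH2:9].O=[C:4]=[O:5]`

`O=C[C@H:3]1[CH2:9][C:4](=O)[O:5]1>>O=C[CH:3]=[CH2:9].O=[C:4]=[O:5]`

One class holds both reactions shown: taken from left to right as drawn, either one is a loss of carbon dioxide from a beta-lactone ([2+2] cycloreversion to an alkene).

A single group separates the two reactions: the propyl member carries a propyl group where the formyl member carries a formyl group. The left-hand side of each reaction is one molecule, a beta-lactone with a four-membered ring. The right-hand side is two molecules, carbon dioxide and an alkene. Two single bonds of the ring are gone on that side, C9-C4 and C3-O5. C9-C3 rises to a double bond, the double bond of the alkene, and O5-C4 rises to a double bond in carbon dioxide. The changed group sits on C3 on the left-hand side, an atom of the ring whose bonds change. On the right-hand side it sits on C3 as well, at one end of the alkene double bond, with C9 as the methylene end.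

Reactants and products keep the structures optimised at B3LYP-D3(BJ)/def2-SVP, where their harmonic frequencies are computed as well; reaction energies are ranked with their signs, the more negative being the lower, and not ranked at 1.0 kcal/mol or less apart; the four reaction energies are computed at B3LYP-D3(BJ)/def2-SVP for the gas phase; for both members the reaction energy is taken between the separate, relaxed molecules of the two sides, right-hand side less left-hand side; free energy is meant at 298.15 K, with each molecule as an ideal gas at 1 atm; two product molecules have more free motion than the one reactant had, and only the free energy counts that gain of entropy. The reaction energies in electronic energy are -6.9 kcal/mol (the propyl member) and -15.3 kcal/mol (the formyl member): a difference of 8.4 kcal/mol, and the formyl member lies lower. In free energy the propyl member shows a reaction energy of -20.8 kcal/mol, the formyl member one of -28.1 kcal/mol: the formyl member is lower in reaction energy by 7.3 kcal/mol. Subtracting the propyl member's reaction energy from the formyl member's gives the energy of a formal exchange: the formyl member's reaction forwards, the propyl member's backwards. The shifts from electronic energy to free energy are -13.9 kcal/mol (the propyl member) and -12.8 kcal/mol (the formyl member); the difference reads -8.4 kcal/mol in electronic energy and -7.3 kcal/mol in free energy and so changes by 1.1 kcal/mol. Within the class (196 counted pairs from 106 reactions), this change of the kind of energy shifts a reaction energy by 13.7 kcal/mol and the difference within a pair by 0.4 kcal/mol, median sizes; in eight pairs out of ten the difference changes by at most 0.7 kcal/mol; ranking is possible in electronic energy for 140 pairs: in free energy the ranking comes out the same in 133, opposite in none, too close to call in 7; that count includes this pair. Given a further pair from this class, the difference in electronic energy is kept as the estimate in free energy, with 0.7 kcal/mol either way covering eight cases out of ten; of the 140 ranked pairs the ranking survives in 133; for a single reaction energy the median shift is 13.7 kcal/mol, two times the difference's 0.4 kcal/mol or more; the accuracy of the harmonic treatment is not what these counts test. Carried over unchanged, this pair's difference would be off by 1.1 kcal/mol, outside the 0.7 kcal/mol allowed; the formyl member stays the lower member, in electronic energy and in free energy.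

How often such an estimate holds was counted on some computed cases of the class; for further cases it may hold less often.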